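Faced with `c1ccc(-c2cc(c(C#N)c(n2)OC)-c2n3c(nc2-c2ccc(cc2)F)c(C)[cH:8][cH:6][cH:1]3)cc1.[CH3:9]>>c1cc(-c2c(n3[C@H:1]([CH3:9])[CH:6][CH:8]=C(c3n2)C)-c2c(c(OC)nc(c2)-c2ccccc2)C#N)ccc1F`, the forecaster thought of the six-membered ring of the fused bicycle as partly a conjugated diene. As drawn, the step is an addition of a small carbon radical to a carbon of a six-membered aromatic ring. In the substrate, one carbon of the five-membered ring bears a fluorophenyl group and the other bears a pyridine ring with methoxy, phenyl and cyano groups. C1 is bonded to the ring-fusion nitrogen, and a methyl group stands on the ring carbon beside C8. C1-C9 is the bond that forms, and in the product C6-C1 becomes a single bond. As drawn, the product has a hydrogen and the new methyl group on C1, with the unpaired electron on C6.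

The forecaster reasoned that the bridgehead nitrogen gives its lone pair largely to the five-membered ring. Addition should then be easier than addition to benzene or pyridine, and the step should be clearly exothermic. The forecaster judged the methyl radical nearly neutral in polarity and slightly nucleophilic. The forecaster expected the electron-poor pyridine ring and the nitrogen next to C1 to help only a little since that pyridine ring should be twisted out of conjugation. The large twisted group was also thought to hinder the approach slightly. The forecaster reasoned that the methyl radical could come in from above the ring plane and that this penalty should be small. The forecaster concluded that no large polar stabilization should enter the barrier. Because the addition should be exothermic, the forecaster expected an early transition state with a long forming bond.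

The neural network potential OrbMol v2 yielded energies and geometries. Gas-phase electronic energy is meant, counted from the isolated molecules.

For the methyl radical meeting the substrate, the calculation finds a barrier that comes to 4.7 kcal/mol. The blind guess of 7.0 kcal/mol for the barrier lies 2.3 kcal/mol over the calculated value. The step as a whole carries a -31.6 kcal/mol reaction energy between the isolated, relaxed molecules of both sides. The barrier rests on a single starting conformer.

Now the geometry of the ring. The optimised structures have a C6-C1 separation of 1.35 Å at the reactant end, C6-C1 at 1.38 Å in the transition state and C6-C1 at 1.50 Å at the product end of the path. Its neighbour in the ring shows C8-C6 of length 1.42 Å at the start of the path, C8-C6 at 1.41 Å at the saddle and C8-C6 at 1.36 Å at the path's product end. The bond that forms has a C1-C9 separation of 1.53 Å at the end of the path, against C1-C9 at 2.28 Å in the transition state. The forecast of 2.30 Å for C1-C9 is 0.02 Å longer than the calculated value. The potential was fitted to ωB97M-V in def2-TZVPD. The energy of the separated reactants was raised by four tenths of a kcal/mol, a shift fitted to DFT on similar steps.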